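Student: Which bonds have to be made and broken in `COC(=O)c1ccc([C-:6]([CH:4]=[CH2:2])[N+:8]#[C:3]C)cc1>>COC(=O)c1ccc([C:6]2=[CH:4][CH2:2][C:3](C)=[N:8]2)cc1`?

Tutor: One bond has to be made, C3-C2, and the pairs of atoms bonded on the left all stay bonded on the right, some of them with a changed bond order. As drawn, from left to right, this step is a 1,5-electrocyclisation of a C-vinyl nitrile ylide.

Start with the left side, a single open-chain molecule with two formal charges. C6 carries the negative charge and N8, bonded to it, the positive one. N8 is triply bonded to C3, and C3 bears a methyl group. C6 also bears a benzene ring, whose para position holds the methyl ester group, and a vinyl group whose inner carbon is C4 and whose terminal methylene carbon is C2.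

The right side is a single neutral molecule with a five-membered ring made of C6, C4, C2, C3 and N8. The ring closes at C3-C2, the new bond, which joins the methylene end of the vinyl group to the carbon bearing the methyl group. C3-N8 drops to a double bond, C4-C2 drops to a single bond, and C6-C4 rises to a double bond. The ring holds one nitrogen atom, N8, and its two double bonds are C3-N8 and C6-C4.

In this class one molecule becomes another; everything here is at B3LYP-D3(BJ)/def2-SVP in the gas phase, the geometries and harmonic frequencies too; for both reaction energies the reactant side's energy is taken off the product side's: a difference between the reactant and the product, each at its lowest located minimum. In electronic energy the reaction energy is -42.4 kcal/mol, with zero-point energy -40.5 kcal/mol: this step's correction comes to +1.9 kcal/mol. Every vibration keeps some energy even at absolute zero, its zero-point energy; no molecule is gained or lost here, so the correction reflects stiffer or softer vibrations, not more or fewer of them. Over 14,077 computed steps of every class in which one molecule becomes another (up to 26 non-hydrogen atoms), the correction has a median of 0.0 kcal/mol, and four in five lie between -0.9 kcal/mol and +1.8 kcal/mol; so a step of no known class is estimated by its electronic reaction energy unchanged, with 1.8 kcal/mol as the margin. Within the class, over 99 counted steps, the correction has its median at +1.9 kcal/mol; +1.6 kcal/mol to +2.1 kcal/mol holds four of five; this step's own correction lies inside that range. On a further step of the class the estimate of the reaction energy with zero-point energy is its electronic reaction energy plus 1.9 kcal/mol, give or take 0.3 kcal/mol (how far that range reaches from its median); the margins told here describe the correction's spread, not the reaction energy's accuracy. This step by the coarser rule: -42.4 kcal/mol unchanged, against -40.5 kcal/mol from the calculation, a gap of 1.9 kcal/mol, outside that rule's margin of 1.8 kcal/mol. With the class's median, -42.4 kcal/mol plus 1.9 kcal/mol, the estimate for this step, -40.5 kcal/mol, meets the computed value to the tenth; the nearer estimate is the class's. B3LYP-D3(BJ)/def2-SVP puts this step's electronic reaction energy too high: on the same geometries ωB97M-V/def2-TZVP gives -51.9 kcal/mol.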